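What sits on and beside the reacting atoms, if one trusts nothing but the drawing `C/[N:6]=[CH:4]/[C:1](CC#N)=[C:3](/C)[CH3:5]>>C[NH:6]/[CH:4]=[C:1](/CC#N)[C:3](C)=[CH2:5]`? N6 carries a methyl group and is double-bonded to C4. C4 bears a single hydrogen and is joined to C1. C1 carries a cyanomethyl group and is double-bonded to C3. C3 bears a methyl group and also C5, a second methyl carbon, and H5 is one of the hydrogens on C5. Two bonds are marked as drawn: H5-N6 forms and H5-C5 breaks. Across the drawing, C5-C3 rises to a double bond, and so does C1-C4. C3-C1 drops to a single bond, and so does C4-N6.

As drawn, from left to right, this step is a [1,5] sigmatropic shift of hydrogen from a methyl group, cis to the imine carbon and facing the lone pair of nitrogen, to the nitrogen of a 1-azadiene, giving a dienamine.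

From these structures one would expect a single cyclic transition state and no intermediate. The forecaster reasoned that the hydrogen would stand roughly midway between C5 and N6, so that the two bond changes would run in step. It judged that the new conjugated diene would compensate for the lost carbon-nitrogen double bond, so that the transition state should sit centrally. The forecaster expected the substituents to matter only modestly, and it thought the nitrogen end would help slightly. It reasoned that the barrier would stay near the normal range for this kind of step.

A sceptic wants the numbers on those atoms. For the energies, unless something else is named, an energy here is an electronic energy at B3LYP-D3(BJ)/def2-SVP in the gas phase, and a barrier is counted from the minimum at the reactant end of the path. By bond order is meant the Wiberg bond order in the IAO basis.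

Where does H5 stand between C5 and N6 near the start of the stretch? At 5% of the stretch of the path in which the bonds change the electronic energy at B3LYP-D3(BJ)/def2-SVP in the gas phase is 8.9 kcal/mol above the minimum at the reactant end of the path, with H5-N6 at 1.91 Å (bond order 0.06), H5-C5 at 1.10 Å (0.88).

Where does the transition state lie? The transition state lies at 47% of the stretch of the path in which the bonds change. The blind forecast that the transition state would be central holds: the two forming and breaking bonds have made 52% of their change in bond order at the transition state, on average: by that measure (under 40% early, over 60% late) it is central; where it lies on the way, in per cent of the stretch, is another measure.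

Do H5-C5 and H5-N6 keep pace at that point? H5-C5 and H5-N6 are about equally far along at the transition state. And where along the stretch does each bond reach its midpoint? H5-N6 is half changed at 47% of the stretch of the path in which the bonds change, and H5-C5 is half changed at 46% of that stretch. On the sequence: the blind forecast that the two bonds would change together along the path is left without a verdict here.

How high is the climb to that transition state? The calculation gives a barrier of 27.8 kcal/mol in electronic energy above the minimum at the reactant end of the path at ωB97M-V/def2-TZVP//B3LYP-D3(BJ)/def2-SVP in the gas phase. The path's own profile has a barrier of 23.6 kcal/mol in electronic energy above the minimum at the reactant end of the path at B3LYP-D3(BJ)/def2-SVP in the gas phase. The blind forecast of 33.0 kcal/mol for the barrier in electronic energy above the minimum at the reactant end of the path at B3LYP-D3(BJ)/def2-SVP in the gas phase lies 9.4 kcal/mol over the calculated value.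

As for the shape of the path, the blind forecast that the path would run in one stage holds: the path runs in one stage.

Which atom holds H5 near the close of the stretch? At 94% of the stretch of the path in which the bonds change the electronic energy at B3LYP-D3(BJ)/def2-SVP in the gas phase is 8.3 kcal/mol above the minimum at the reactant end of the path, with H5-N6 at 1.02 Å (bond order 0.82), H5-C5 at 1.90 Å (0.06). The point at 94% of that stretch is not the path's end: its energy stands 7.1 kcal/mol above the minimum at the product end of the path. The step carries a reaction energy in electronic energy between the minima at the two ends of the path at B3LYP-D3(BJ)/def2-SVP in the gas phase that comes to 1.2 kcal/mol.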